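As drawn, the diene `[CH2:1]=[CH:8]/[CH:6]=[CH:7]/c1ccco1` carries a furyl ring on C7, while its other end, C1, is an unsubstituted methylene carbon. The dienophile `N#C/[CH:5]=[CH:9]/Cl` bears the cyano group on C5 and the chlorine on C9. In the product `N#C[C@H:5]1[C@H:9](Cl)[CH2:1][CH:8]=[CH:6][C@H:7]1c1ccco1` the bonds C1-C9 and C7-C5 are new bonds, and C8-C6 rises to a double bond, while C1-C8, C6-C7 and C5-C9 drop to single bonds; the reacting atoms form a ring of six at an endo transition state.

The forecaster reasoned that the furyl group would act as a donor on the diene and the cyano group as an acceptor on the dienophile. It reasoned that this pairing should help the step along, and that the chlorine would hinder it only mildly. The forecaster assumed that the conjugation between furyl ring and diene would be given up on the way to the saddle point, so the climb was expected to be of the ordinary kind for this type of cycloaddition. For the energy released, the forecaster argued that two pi bonds would be traded for two sigma bonds. It thought that the conjugation given up on both partners should moderate the release.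

A convention comes before any energy: energies are given in electronic energy at ωB97M-V/def2-TZVP//B3LYP-D3(BJ)/def2-SVP in the gas phase, unless something else is named, and a barrier is counted from the separated molecules. For the saddle point the calculation finds a barrier of 19.3 kcal/mol in electronic energy above the separated molecules at ωB97M-V/def2-TZVP//B3LYP-D3(BJ)/def2-SVP in the gas phase. On the height of the climb, the blind forecast of 20.0 kcal/mol for the barrier in electronic energy above the separated molecules at ωB97M-V/def2-TZVP//B3LYP-D3(BJ)/def2-SVP in the gas phase was 0.7 kcal/mol too high, which counts as a hit. Across the whole step, the optimised molecules yield a reaction energy in electronic energy between the separate, relaxed molecules of the two sides at ωB97M-V/def2-TZVP//B3LYP-D3(BJ)/def2-SVP in the gas phase that comes to -44.2 kcal/mol. The blind forecast of -32.0 kcal/mol for the reaction energy in electronic energy between the separate, relaxed molecules of the two sides at ωB97M-V/def2-TZVP//B3LYP-D3(BJ)/def2-SVP in the gas phase was 12.2 kcal/mol too high.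

From where the count begins is the next thing to vary. With its other starting point, the step has a barrier of 21.4 kcal/mol in electronic energy above the complex of the two partners at ωB97M-V/def2-TZVP//B3LYP-D3(BJ)/def2-SVP in the gas phase. At the level of the geometries themselves, counted from the complex of the two partners the barrier in electronic energy at B3LYP-D3(BJ)/def2-SVP in the gas phase is 3.4 kcal/mol higher than counted from the separated molecules. One caution: in a basis of this size each partner borrows the other's basis functions once the two are close, which lowers the complex and the transition state by a few kcal/mol against the separated molecules (basis-set superposition).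

The remaining variable is the level applied to fixed geometries: on the geometries optimised at B3LYP-D3(BJ)/def2-SVP, the saddle point's and those of the minima on both sides, the barrier in electronic energy above the separated molecules in the gas phase comes to 12.4 kcal/mol at B3LYP-D3(BJ)/def2-SVP, 16.1 kcal/mol at M06-2X/6-311+G(d,p), 16.7 kcal/mol at ωB97X-D/def2-SVP and 19.3 kcal/mol at ωB97M-V/def2-TZVP. Referred to the geometry's own level, going from B3LYP-D3(BJ)/def2-SVP to M06-2X/6-311+G(d,p)//B3LYP-D3(BJ)/def2-SVP, in electronic energy in the gas phase, raises the barrier, counted from the separated molecules, by 3.7 kcal/mol. Likewise, going from B3LYP-D3(BJ)/def2-SVP to ωB97X-D/def2-SVP//B3LYP-D3(BJ)/def2-SVP, in electronic energy in the gas phase, raises the barrier, counted from the separated molecules, by 4.4 kcal/mol.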